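`CC[N+:5](=[CH2:8])[O-:6].C[C:4]#[C:9]Br>>CC[N:5]1[CH2:8][C:4](C)=[C:9](Br)[O:6]1`

`COC(=O)C[N+:5](=[CH2:8])[O-:6].C[C:4]#[C:9]Br>>COC(=O)C[N:5]1[CH2:8][C:4](C)=[C:9](Br)[O:6]1`

Taken from left to right as drawn, each of the two reactions is a 1,3-dipolar cycloaddition of a nitrone to an alkyne.

One change separates the two: the ethyl member carries an ethyl group on N5, and the (methoxycarbonyl)methyl member carries a (methoxycarbonyl)methyl group there. Left-hand side, both members: a nitrone and an alkyne as two separate molecules. In the nitrone, C8 is a methylene end double-bonded to N5, which bears the formal plus charge, and O6 bears the formal minus charge. The alkyne has a methyl group on C4, bromine on C9, and a triple bond C4-C9. Right-hand side: one molecule, a five-membered ring running N5, C8, C4, C9, O6, with no formal charges. Two bonds stand on the right-hand side that the left-hand side lacks: C8-C4 and O6-C9. No bond between labelled atoms is gone. C8-N5 drops to a single bond, and C4-C9 is a double bond in the ring. The changed group stands directly on N5 on both sides of each reaction, and N5 is itself an atom whose bond to C8 changes. In the (methoxycarbonyl)methyl member the ester part lies one carbon out from N5, joined through a methylene carbon.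

The reaction energies compared are electronic ones, for the gas phase; the four numbers rest on the structures optimised at B3LYP-D3(BJ)/def2-SVP; for both members the reaction energy is taken between the separate, relaxed molecules of the two sides, right-hand side less left-hand side; a difference of 1.0 kcal/mol or less is too close to call; above that, the lower reaction energy is the more negative or less positive one.

At B3LYP/def2-SVP the ethyl member shows a reaction energy of -45.0 kcal/mol, the (methoxycarbonyl)methyl member one of -46.2 kcal/mol: a difference of 1.2 kcal/mol, and the (methoxycarbonyl)methyl member lies lower.

The reaction energies at B3LYP-D3(BJ)/def2-SVP are -51.7 kcal/mol (the ethyl member) and -56.4 kcal/mol (the (methoxycarbonyl)methyl member), so that the (methoxycarbonyl)methyl member lies 4.7 kcal/mol lower.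

Subtracting the ethyl member's reaction energy from the (methoxycarbonyl)methyl member's gives the energy of a formal exchange: the (methoxycarbonyl)methyl member's reaction forwards, the ethyl member's backwards.

Putting B3LYP-D3(BJ)/def2-SVP in place of B3LYP/def2-SVP shifts the ethyl member's reaction energy by -6.7 kcal/mol and the (methoxycarbonyl)methyl member's by -10.2 kcal/mol; the difference was -1.2 kcal/mol and becomes -4.7 kcal/mol: a change of 3.5 kcal/mol.

In this class, where 482 pairs of 461 reactions are counted, the median shift of a reaction energy is 6.6 kcal/mol in size, the median change of a difference 0.6 kcal/mol; eight in ten differences change by 1.2 kcal/mol or less; ranking is possible at B3LYP/def2-SVP for 345 pairs: at B3LYP-D3(BJ)/def2-SVP the ranking comes out the same in 291, opposite in 1, too close to call in 53; this pair is one of the pairs counted for the class.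

If a pair is a new one of this class, the difference at B3LYP/def2-SVP is kept as the estimate at B3LYP-D3(BJ)/def2-SVP, with 1.2 kcal/mol either way covering eight cases out of ten; in 291 of the 345 ranked pairs the lower member stays the same; one reaction energy alone shifts by 6.6 kcal/mol in the median, at least double the 0.6 kcal/mol of a difference; whether either level is right in itself, these counts do not say.

This pair: a change of 3.5 kcal/mol in the difference, outside the 1.2 kcal/mol that covers eight pairs in ten; the (methoxycarbonyl)methyl member stays the lower member, at B3LYP/def2-SVP and at B3LYP-D3(BJ)/def2-SVP.

How often such an estimate holds was counted on some computed cases of the class; for further cases it may hold less often.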